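`c1c2c(ccc1)nc(-n1[n:9][c:6]([cH:3]c1-c1ccc(C)cc1)[C:1](=[O:2])[NH:7][c:8]1c(nc(c[cH:4]1)Cl)Cl)cc2`

From the methyl group at one end, the structure passes through a benzene ring to a carbon of a pyrazole ring. The adjacent ring nitrogen carries a quinoline ring, joined through the carbon beside the quinoline nitrogen, and the next ring nitrogen is N9. C6 follows N9 and bears the carbonyl carbon C1 with O2. C1 is bonded to N7, which holds H7 and C8 of a pyridine ring with two chlorine atoms. The moving part is C1-N7. The motion is a rotation around the carbon-nitrogen bond in an N-aryl amide. At the outset C8 stands on the side of O2, and at the finish H7 does. Both energies and geometries come from the neural network potential OrbMol v2.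

The forecaster worked from the structures, the kind of step and a remark on the starting form, with no number in view. It took the outset for the usual amide arrangement, with the pyridine ring lying almost flat, the hydrogen on C4 touching O2, and H7 making a weak contact with N9. At the finish, it reasoned, the ring had to sit against the pyrazole and turn out of plane, giving up its conjugation and both contacts, while H7 beside O2 left the dipoles worse placed, which made the step clearly uphill. For the barrier it began with the cost of breaking the donation of the nitrogen lone pair into the carbonyl, then reduced that cost twice: the electron-poor pyridine already competed for the lone pair and could still draw on it at the top, and the pyrazole eased the demand of the carbonyl on nitrogen. The lost contacts added some cost back, and it settled a little below the figure for an ordinary secondary amide. At the top it pictured the axis giving up its double-bond character and stretching, with nitrogen pyramidalised.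

Energies are gas-phase electronic energy, measured from the first minimum. The rotation crosses a 21.9 kcal/mol barrier. The path began from one starting conformer. On the barrier the forecaster offered 17.0 kcal/mol, which is 4.9 kcal/mol too low. The second minimum sits 6.1 kcal/mol above the first, leaving a barrier of 15.8 kcal/mol for the way back. For end minus start the guess stood at 7.0 kcal/mol, 0.9 kcal/mol too high. At the top C1-N7 reads 1.45 Å; it is 1.37 Å at the outset and 1.38 Å at the finish. For the axis at the transition state the forecast came to 1.42 Å, 0.03 Å too short. C1-O2 is 1.22 Å at the outset, 1.20 Å at the top and 1.21 Å at the finish. The sum of the three bond angles at N7 moves from 360° through about 340° at the top to 359°. The torsion angles follow the turn. The torsion angle O2-C1-N7-H7 reads 56° at the top, against about 180° at the outset and about -5° at the finish. At the top the torsion angle O2-C1-N7-C8 comes to -74°; it is about 0° at the outset and about -170° at the finish. At the top both groups on N7 lean toward O2, one on each face of the carbonyl plane. Just one of the two ways over the top was computed. The distance H7···N9 is 2.2 Å at the outset, 3.5 Å at the top and 3.9 Å at the finish. The group joined through N7-C8 turns as well: at the top the tilt about N7-C8, counted from flat, comes to about 35°; it is about 5° at the outset and about 70° at the finish. At the top the departure from flat about C6-C1 comes to about 5°; it is about 0° at the outset and about 5° at the finish. OrbMol v2 was fitted to ωB97M-V in def2-TZVPD.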